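The forecaster thought of a ring closure as soon as it saw the open chain. I follow that thought before I look at any number.

I start with what is drawn. The reactant is `C/[N:2]=[C:4](C)/[C:9](N)=[CH:1]\O`. It is a chain of four reacting atoms: N2, C4, C9, C1. N2 bears a methyl group. C4 bears a methyl group too. C9 bears the amino group. C1 bears the hydroxy group and one hydrogen. The product is `C[N:2]1[C:4](C)=[C:9](N)[C@@H:1]1O`. Now the same four atoms make a ring.

I list the changes in the drawing. C1-N2 forms, and that is the new bond which closes the ring. C9-C1 drops to a single bond. C9-C4 rises to a double bond. C4-N2 drops to a single bond. One new bond, three shifted ones. The reacting atoms at the saddle point form a ring of four atoms.

Now the forecast. The forecaster reasoned that the two ends of the chain would have to swing toward each other with a twist of the end groups. It thought that a ring this small would cost energy against the open chain. The step should therefore run against the energy, in the forecaster's view. The forecaster inferred from this that the transition state would look like the product. It expected a late saddle point.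

On the barrier the forecaster argued from the substituents. It thought that the amino and hydroxy groups would push electrons into the chain, and it expected this to ease the closure. It reasoned that this help could not remove the cost of bending the chain into the ring. The forecaster concluded that this cost would set the height of the barrier.

On the new bond the forecaster reasoned that a late saddle point should bring C1 and N2 close.

That is the forecast. I turn to the calculation, and I begin with geometry.

How wide is the gap between the chain ends at the saddle point? The calculation gives C1-N2 measuring 2.12 Å at the transition state, and at the far side it gives C1-N2 measuring 1.52 Å at the product end of the path. On this distance: the blind forecast of 2.02 Å for C1-N2 at the transition state came out 0.10 Å too short, which counts as a hit.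

I check that this is a proper saddle point. The calculation gives a single imaginary frequency of 475i cm-1.

Next I want the height. A convention is needed here: energies are given in electronic energy at ωB97M-V/def2-TZVP//B3LYP-D3(BJ)/def2-SVP in the gas phase, unless something else is named, and a barrier is counted from the minimum at the reactant end of the path. I look at the energy difference across the step, and the calculation gives a reaction energy of 21.4 kcal/mol in electronic energy between the minima at the two ends of the path at ωB97M-V/def2-TZVP//B3LYP-D3(BJ)/def2-SVP in the gas phase. Then the climb itself. I take the other two methods as a check. One gives a 57.9 kcal/mol barrier in electronic energy above the minimum at the reactant end of the path at B3LYP-D3(BJ)/def2-SVP in the gas phase. Another gives a 57.1 kcal/mol barrier in electronic energy above the minimum at the reactant end of the path at M06-2X/def2-TZVP//B3LYP-D3(BJ)/def2-SVP in the gas phase. The reference method gives a 55.5 kcal/mol barrier in electronic energy above the minimum at the reactant end of the path at ωB97M-V/def2-TZVP//B3LYP-D3(BJ)/def2-SVP in the gas phase. On the barrier: the blind forecast of 38.0 kcal/mol for the barrier in electronic energy above the minimum at the reactant end of the path at ωB97M-V/def2-TZVP//B3LYP-D3(BJ)/def2-SVP in the gas phase came out 17.5 kcal/mol too low.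

What remains is the look of the transition state. I need bond orders for that, and a word on what they mean: bond orders are Wiberg bond orders in the IAO basis and charges are IAO charges, at B3LYP-D3(BJ)/def2-SVP. For the new bond the calculation gives a bond order of 0.47 for C1-N2 at the transition state. The carbon-carbon bond next to it shows a bond order of 1.22 for C9-C1. The other two bonds of the chain show a bond order of 1.40 for C9-C4 and a bond order of 1.40 for C4-N2. As for the course of the path, along the path the bonds change in one stage. How far has the closing bond come? By the calculation, C1-N2 has covered 47% of the way to its product bond order at the transition state. On the position of the saddle point: the blind forecast that the transition state would be late does not hold: this is a central transition state.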